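In `C[C:9]#[N+:1][N-:2][CH:7]=[O:8]>>C[c:9]1[n:1][n:2][cH:7][o:8]1`, a methyl group sits on C9, one of the two atoms that meet, and the other, O8, is the oxygen of a formyl group whose carbon C7 bears one hydrogen. The reactant is an open chain: C9 is triply bonded to N1, which carries a formal positive charge; N1 is singly bonded to N2, which carries a formal negative charge; N2 is singly bonded to C7, and C7 is doubly bonded to O8. As drawn, the chain closes as C9-O8 forms. C9-N1 drops to a double bond, N2-C7 rises to a double bond, and C7-O8 drops to a single bond. The product is a neutral ring of five atoms. In it, C9 bears O8 beside N1, O8 stands between C9 and C7, and the formal charges on N1 and N2 are gone.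

This reaction's class has a card (the numbers of one class's reactions, counted together), which rests on 30 reactions of our own computing; each is, as drawn, a ring closure of an N-acyl nitrile imine to a 1,3,4-oxadiazole; without exception they start from a nitrile imine whose nitrile carbon bears a carbon group and whose end nitrogen bears an acyl group, an alkoxycarbonyl group or a carbonyl group with a group bound through sulfur. All energies here are electronic, at ωB97M-V/def2-TZVP//B3LYP-D3(BJ)/def2-SVP in the gas phase, and a barrier is measured from the minimum at the reactant end of the path. Eight of ten barriers of the card lie between 4.3 kcal/mol and 5.7 kcal/mol; the median is 4.9 kcal/mol. With each member left out in turn, the median of the others misses its barrier by 0.6 kcal/mol on the mean and comes within two kcal/mol for 93% of them. This reaction's own estimate, made without it, is 4.9 kcal/mol. Computed, this reaction's barrier comes to 4.7 kcal/mol. Of the card's barriers eight in ten fill a range, and this one lies inside it. Estimate and calculation lie 0.2 kcal/mol apart, the estimate too high; on the mean the card errs by 0.6 kcal/mol, so this miss is the smaller. At the saddle point, C9-O8 spans 2.26 Å to 2.33 Å over the card's middle eight tenths, is estimated at 2.32 Å and calculated at 2.33 Å.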